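Groups first, read straight off the drawing: `Cl[C:1]#[N+:5][O-:3].CC[C:8](C(C)(C)C)=[S:4]>>CC[C@:8]1(C(C)(C)C)[O:3][N:5]=[C:1](Cl)[S:4]1`. On the left, `Cl[C:1]#[N+:5][O-:3]` has a chlorine on C1, and that is the one substituent there: C1 carries no hydrogen and no carbon group, just the chlorine and its triple bond to N5. N5 stands between C1 and O3, with the plus charge drawn on N5 and the minus charge on O3. The other molecule, `CC[C:8](C(C)(C)C)=[S:4]`, has C8 double-bonded to S4. C8 also holds an ethyl group, joined through its methylene carbon, and a tert-butyl group, joined through a quaternary carbon with three methyl groups on it. C8 itself bears no hydrogen. S4 is bonded to C8 alone, and O3 is bonded to N5 alone.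

As drawn, from left to right, this step is a 1,3-dipolar cycloaddition of a nitrile oxide to a thiocarbonyl group.

Now the atoms, one at a time. Two bonds form: C1-S4 joins the chlorine-bearing carbon to the sulfur, and O3-C8 joins the oxygen to the carbon that holds the ethyl and tert-butyl groups. No atom leaves, and every atom of both molecules ends up in the product, `CC[C@:8]1(C(C)(C)C)[O:3][N:5]=[C:1](Cl)[S:4]1`. S4-C8 drops to a single bond. C1-N5 is drawn triple on the left and double on the right, and O3-N5 is drawn single on both sides. The formal charges on N5 and O3 are gone on the right.

Walking round the product: C8, O3, N5, C1, S4 and back to C8, a ring of five atoms, with the sulfur and the oxygen both attached to C8. C1 keeps its chlorine; it is bonded to S4 and double-bonded to N5, and N5 is bonded to O3. C8 now has four different substituents: O3, S4, the ethyl group and the tert-butyl group. It is a stereocentre, drawn in one configuration. The ethyl and tert-butyl groups stay on C8, and the chlorine stays on C1. At the saddle point, the reacting atoms C1, S4, C8, O3 and N5 form a ring of five atoms.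

How far a bond has come means the share that it has made of its change in Wiberg bond order between the path's two ends; energies are electronic, at B3LYP-D3(BJ)/def2-SVP, in the gas phase, counted from the complex of the two partners. 4.7 kcal/mol is the barrier, -42.0 kcal/mol the reaction energy. The saddle point in numbers: C1-S4 2.53 Å (bond order 0.21) and O3-C8 2.50 Å (bond order 0.15). At the saddle point the two forming bonds have come 18% of their way on the mean; its class, 64 steps computed alike, has a median of 23%, with eight of ten from 18% to 24%: this step lies at the lower edge of that span, within a point of its end. Of these steps the half with a reaction energy of -35.4 kcal/mol or under has its saddle points at a median of 20%, the other half at 24%: in this class the bonds have come less far at the saddle points of the more downhill steps; this step is of the more downhill half. Its class beside two others computed alike, in the order of their median reaction energies; each gives that median and the median of how far the bonds have come at the saddle points: this step's class, 64 steps: -35.4 kcal/mol, 23%; a 1,3-dipolar cycloaddition of a nitrone to an alkene, 399 steps: -20.2 kcal/mol, 39%; a selenoxide syn elimination, 73 steps: -6.7 kcal/mol, 46%. Eight of ten or more of the steps of this step's class keep within 5 points of its median; allow for as much on a next step of the class; less far the more downhill that next step is. For steps of this kind the more reliable ωB97M-V/def2-TZVP puts the reaction energy about 10 kcal/mol lower than B3LYP-D3(BJ)/def2-SVP does, which would make it about -52 kcal/mol for this step. At ωB97M-V/def2-TZVP the median reaction energy for this step's class would be about -45 kcal/mol in place of -35.4 kcal/mol.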